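What can be read off the drawing before anything is computed? The reaction is `F/[CH:9]=[CH:3]/[CH:8]=[CH2:2].Clc1ccccc1[CH:7]=[O:5]>>F[C@@H:9]1[CH:3]=[CH:8][CH2:2][O:5][C@H:7]1c1ccccc1Cl`. The diene `F/[CH:9]=[CH:3]/[CH:8]=[CH2:2]` has fluorine on C9 and an unsubstituted methylene end at C2. The aldehyde `Clc1ccccc1[CH:7]=[O:5]` has the 2-chlorophenyl group on C7, the carbon bonded to O5. C9-C7 forms, C2-O5 forms, and a ring closes. The partner in the second member is `c1coc([CH:7]=[O:5])n1`, with the oxazol-2-yl group on C7 and the rest unchanged. The one change sits directly on C7, one end of the new bond C9-C7.

What should that change do? The forecaster reasoned that the two ring heteroatoms of the oxazol-2-yl group would pull electron density from C7. It expected a more electrophilic carbonyl carbon there. The forecaster thought the 2-chlorophenyl group would withdraw only mildly. It expected the ortho chlorine to push the carbonyl out of plane with the benzene ring and to stand in the way of the forming C9-C7 bond. The forecaster concluded that the oxazol-2-yl member should have the lower barrier, and it guessed a size for the gap.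

The level is ωB97M-V/def2-TZVP//B3LYP-D3(BJ)/def2-SVP in the gas phase, the energies are given in electronic energy and a barrier is counted from the separated molecules, unless something else is named. Each member's transition state is the exo one; the endo paths are not compared here. The order of the two barriers comes next: the blind forecast that the oxazol-2-yl member would have the lower barrier holds: the barrier in electronic energy above the separated molecules at ωB97M-V/def2-TZVP//B3LYP-D3(BJ)/def2-SVP in the gas phase for the 2-chlorophenyl member, 27.6 kcal/mol, is higher than that for the oxazol-2-yl member, 25.9 kcal/mol. Now the gap itself. The barrier in electronic energy above the separated molecules at ωB97M-V/def2-TZVP//B3LYP-D3(BJ)/def2-SVP in the gas phase of the oxazol-2-yl member lies 1.7 kcal/mol below that of the 2-chlorophenyl member. The blind forecast of 2.5 kcal/mol for the gap by which the oxazol-2-yl member would lie below the other, both barriers taken in electronic energy above the separated molecules at ωB97M-V/def2-TZVP//B3LYP-D3(BJ)/def2-SVP in the gas phase, came out 0.8 kcal/mol too large, which counts as a hit. A second pair of barriers stands beside these: the barrier in electronic energy above the separated molecules at B3LYP-D3(BJ)/def2-SVP in the gas phase for the 2-chlorophenyl member, 21.6 kcal/mol, is higher than that for the oxazol-2-yl member, 20.0 kcal/mol.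

Those energies leave the structure of each transition state open, and it has to be examined directly. Charges are IAO charges and bond orders are Wiberg bond orders in the IAO basis, at B3LYP-D3(BJ)/def2-SVP. The change sits on C7. The bonds to ask about are C9-C7 and then C2-O5. How far has each come, and what charge sits on C9 and C2? The two members are about the same in the mean share of their change in bond order that the two forming bonds have made, the charge on C9 and the charge on C2, all at the transition state. Where on the path does the saddle point stand? The transition state is central in both members. How evenly do the two new bonds develop? The synchronicity at the transition state of the oxazol-2-yl member, 0.89, is smaller than that at the transition state of the 2-chlorophenyl member, 0.97. For one member the two bonds can be compared directly: at the transition state of the 2-chlorophenyl member, C2-O5 and C9-C7 are about equally far along.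

Where does the step end? The reaction energy in electronic energy between the separate, relaxed molecules of the two sides at ωB97M-V/def2-TZVP//B3LYP-D3(BJ)/def2-SVP in the gas phase for the 2-chlorophenyl member, -25.3 kcal/mol, is higher than that for the oxazol-2-yl member, -27.8 kcal/mol.

What remains are the two atoms of the carbonyl. C7 carries the group: the charge on C7 at the transition state of the 2-chlorophenyl member, 0.13 e, is more positive than that at the transition state of the oxazol-2-yl member, 0.10 e. At the other end of that carbonyl, the charge on O5 at the transition state of the 2-chlorophenyl member, -0.42 e, is more negative than that at the transition state of the oxazol-2-yl member, -0.38 e. Does the charge on O5 go along with the barrier in this pair?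

In this pair the lower barrier in electronic energy above the separated molecules at ωB97M-V/def2-TZVP//B3LYP-D3(BJ)/def2-SVP in the gas phase goes with the less negative charge on O5 at the transition state.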